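Start with the drawing of the acetyl member: `CC(=O)[C:4](=[CH2:5])[CH2:6][O:9][C:8]#[N:1]>>CC(=O)[C:4]([CH2:5][N:1]=[C:8]=[O:9])=[CH2:6]`. The methylene C6 carries O9, O9 carries the cyano carbon C8, and C8 ends in N1. At the other end of the chain stands the methylene C5, double-bonded to C4. N1-C5 forms and O9-C6 breaks, and N1, C8, O9, C6, C4 and C5 make up a ring of six atoms at the transition state. In the same step C4-C5 drops to a single bond, C6-C4 rises to a double bond, N1-C8 drops from a triple to a double bond and C8-O9 rises to a double bond.

The group that changes stands on C4. That carbon keeps its three neighbours, and two of them are C5 and C6, the carbons where a bond forms and a bond breaks. In the acetyl member C4 carries the carbonyl carbon of a ketone. In the second member, `[CH2:5]=[C:4]([CH2:6][O:9][C:8]#[N:1])OC(=O)OC`, C4 carries an oxygen, and that oxygen leads on to a carbonyl with a methoxy group: the methoxycarbonyloxy group.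

The forecaster expected the allyl fragment to carry partial positive character at the transition state, and mistakenly put a good share of it on the middle carbon C4, whereas an allyl unit carries such charge mainly on its ends, here C5 and C6. It reasoned that the acetyl group would pull electron density out of that fragment and raise the barrier somewhat. From that mistaken placing of the charge, the forecaster argued that the oxygen on C4 in the other member would donate into the allyl system and stabilize the transition state, though a donor on the middle carbon probably does little for such a charge. It concluded that the methoxycarbonyloxy member would have the lower barrier, and it expected a moderate gap between the two.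

Now the energies. Unless something else is named, an energy here is an electronic energy at ωB97M-V/def2-TZVP on geometries from B3LYP-D3(BJ)/def2-SVP in the gas phase, and a barrier is counted from the reactant at its lowest located minimum. The blind forecast that the methoxycarbonyloxy member would have the lower barrier does not hold: the barrier in electronic energy above the reactant at its lowest located minimum at ωB97M-V/def2-TZVP//B3LYP-D3(BJ)/def2-SVP in the gas phase for the methoxycarbonyloxy member, 22.0 kcal/mol, is higher than that for the acetyl member, 18.7 kcal/mol. On the size of the gap, the blind forecast of 2.0 kcal/mol for the gap by which the methoxycarbonyloxy member would lie below the other, both barriers taken in electronic energy above the reactant at its lowest located minimum at ωB97M-V/def2-TZVP//B3LYP-D3(BJ)/def2-SVP in the gas phase, came out 5.3 kcal/mol too large. The barrier in electronic energy above the reactant at its lowest located minimum at ωB97M-V/def2-TZVP//B3LYP-D3(BJ)/def2-SVP in the gas phase of the acetyl member lies 3.3 kcal/mol below that of the methoxycarbonyloxy member.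

Turn to the transition states, one bond at a time. By bond order is meant the Wiberg bond order in the IAO basis, at B3LYP-D3(BJ)/def2-SVP. Take the breaking bond. O9-C6 at the transition state of the acetyl member, 1.98 Å, is shorter than that bond at the transition state of the methoxycarbonyloxy member, 2.02 Å. Then the forming bond. N1-C5 at the transition state of the methoxycarbonyloxy member, 2.38 Å, is longer than that bond at the transition state of the acetyl member, 2.32 Å. Each member can then be read for itself. O9-C6 is further along than N1-C5 at the transition state of the acetyl member, and at the transition state of the methoxycarbonyloxy member, O9-C6 is further along than N1-C5. The two members are about the same in the share of its change in bond order that N1-C5 has made and the share of its change in bond order that O9-C6 has made, all at the transition state. As for the place on the path, the transition state is early in both members.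

The products come next. The reaction energy in electronic energy between the reactant and the product, each at its lowest located minimum at ωB97M-V/def2-TZVP//B3LYP-D3(BJ)/def2-SVP in the gas phase for the methoxycarbonyloxy member, -27.6 kcal/mol, and that for the acetyl member, -27.8 kcal/mol, are about the same.

Beside all this stands a second pair of barriers: the barrier in electronic energy above the reactant at its lowest located minimum at B3LYP-D3(BJ)/def2-SVP in the gas phase for the acetyl member, 15.4 kcal/mol, is lower than that for the methoxycarbonyloxy member, 18.9 kcal/mol.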